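Which groups sit on or next to the reacting atoms in `COc1cccc(-[c:9]2[n:8][s:2][c:5](=O)[o:4]2)c1>>COc1cccc([C:9]#[N+:8][S-:2])c1.O=[C:5]=[O:4]`? C9 carries a phenyl ring, and that phenyl ring has a methoxy group meta to the point of attachment. C5 carries an exocyclic carbonyl oxygen, which has no label in the drawing. N8, S2 and O4 carry no substituent at all. The methoxyphenyl group on C9 is therefore the only substituent on the heterocycle apart from that carbonyl oxygen.

How are the atoms of the heterocycle linked? In `COc1cccc(-[c:9]2[n:8][s:2][c:5](=O)[o:4]2)c1` they form a five-membered ring. Walking around it, C9 is joined to N8, N8 to S2, S2 to C5, C5 to O4, and O4 back to C9. C5 thus stands between S2 and O4, and O4 is bonded to both ring carbons.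

What kind of step is this?

The step drawn here, read from left to right, is a loss of carbon dioxide from a 1,3,4-oxathiazol-2-one to a nitrile sulfide.

Which bonds break? Two do, and both are ring bonds. C9-O4 breaks, and S2-C5 breaks. The ring is cut at these two places into two fragments. One fragment holds C5, O4 and the carbonyl oxygen. The other holds C9, N8, S2 and the methoxyphenyl group.

Which bonds form? None between atoms that were apart in the reactant. The drawing adds no new connection, and every change beyond the two breaking bonds lies in bonds that are already there.

Which of those remaining bonds change? C9-N8 rises to a triple bond as drawn. C5-O4 rises to a double bond.

What does each fragment look like at the end? In `COc1cccc([C:9]#[N+:8][S-:2])c1`, C9 still bears the methoxyphenyl group and is triply bonded to N8. N8 remains joined to S2, which is now the terminal atom of the chain. The drawing puts a formal positive charge on N8 and a formal negative charge on S2, whereas the reactant is drawn with no formal charges. In `O=[C:5]=[O:4]`, C5 is doubly bonded to O4 and to the former carbonyl oxygen. The methoxy group and the phenyl ring are drawn alike on both sides of the arrow.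

Energies are electronic, at B3LYP-D3(BJ)/def2-SVP in the gas phase, counted from the minimum at the reactant end of the path; how far a bond has come means the share made of its change in Wiberg bond order between the path's two ends. The step has a barrier of 33.1 kcal/mol and a reaction energy of +8.1 kcal/mol. The saddle point has C9-O4 at 2.06 Å (bond order 0.27) and S2-C5 at 2.17 Å (bond order 0.54).

On the mean the two breaking bonds have come 61% of their way at the saddle point; the 201 steps of its class computed alike show a median of 62%, eight of ten between 61% and 63%: this step lies at the lower edge of that span, within a point of its end. Halved at the median of their reaction energies, +8.4 kcal/mol, these steps show a median of 62% at the saddle points of the less uphill half and of 62% in the other half: within a point of each other: in this class the two halves do not part; this step is of the less uphill half. Three classes, computed alike and ordered by their median reaction energies, each with that median and, behind it, the median of how far the bonds have come at its saddle points: a 1,3-dipolar cycloaddition of a nitrile imine to an imine, 39 steps: -52.4 kcal/mol, 21%; a Diels-Alder reaction of a 2-pyrone with an alkene, 34 steps: -13.6 kcal/mol, 40%; this step's class, 201 steps: +8.4 kcal/mol, 62%. Of every 100 steps of this step's class 100 have the bond in C9-O4's place further along at the saddle point, 0 the one in S2-C5's place, and in 0 the two are level or no call can be made; in this step C9-O4 is the further along. A next step of this step's class has one point to allow for around the class's median: eight of ten or more of its steps keep within that. With the geometries unchanged, a better level, ωB97M-V/def2-TZVP, gives this step a barrier of 40.6 kcal/mol. ωB97M-V/def2-TZVP also gives this step a reaction energy of +16.9 kcal/mol, though it may overshoot there. At ωB97M-V/def2-TZVP the median reaction energy for this step's class would be about +17 kcal/mol in place of +8.4 kcal/mol. At ωB97M-V/def2-TZVP the median reaction energy for the Diels-Alder reaction of a 2-pyrone with an alkene would be about -21 kcal/mol in place of -13.6 kcal/mol.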